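Bonds to account for in `C[C:4]([CH3:10])=[CH:9][C-:3](C)[N+:8]#[C:1]c1cccnc1>>C[C:4](=[CH2:10])/[CH:9]=[C:3](C)\[N:8]=[CH:1]\c1cccnc1`: H10-C1 to make, H10-C10 to break. The step drawn here, read from left to right, is a [1,6] shift of hydrogen from a methyl group, cis to the dipole on the far carbon of the vinyl group, to the nitrile carbon of a C-vinyl nitrile ylide, giving a 2-azatriene. The reactant is overall neutral but carries two formal charges: negative on C3, positive on N8. C3 bears a methyl group and is bonded to N8 and C9. N8 is triple-bonded to C1, and C1 carries a pyridine ring, joined through the ring carbon meta to the ring nitrogen. C9 bears one hydrogen and is double-bonded to C4. C4 carries two methyl groups, and one of them, C10, holds H10. With H10-C10 broken and H10-C1 formed, C10-C4 rises to a double bond, C4-C9 drops to a single bond and C9-C3 rises to a double bond. The product carries no formal charges; C1 now bears the former H10 and the pyridine ring, and its link to nitrogen is drawn double where the reactant has a triple bond. In this class one molecule passes through the saddle point; its barriers here are measured from the reactant at its lowest located minimum, at B3LYP-D3(BJ)/def2-SVP, gas phase, on that level's own geometries and harmonic frequencies. To the electronic barrier is added the change in zero-point energy, the energy that a molecule's vibrations keep even at absolute zero. The electronic barrier of this step, 10.6 kcal/mol, becomes 8.0 kcal/mol with zero-point energy: the correction amounts to -2.6 kcal/mol. Four in five corrections among 166 counted steps of this class fall between -2.5 kcal/mol and -2.0 kcal/mol; the median is -2.2 kcal/mol; the step told here lies under that range. A margin of 0.3 kcal/mol around the electronic barrier less 2.2 kcal/mol took in at least four in five of these steps: keep it for a further step. 10.6 kcal/mol less 2.2 kcal/mol leaves 8.4 kcal/mol; computed: 8.0 kcal/mol; the gap, 0.4 kcal/mol, lies outside the margin.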